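`N[NH:4][CH:8]=O.N/[CH:3]=[CH:1]\O`

Question: what does it do to the barrier when the hydroxy group on C1 of the alkene partner is replaced by an amino group, everything else being kept?

Both members share the partner `N[NH:4][CH:8]=O`, in which N4 bears an amino group and is bonded to the formyl carbon C8. The alkene partner is `N/[CH:3]=[CH:1]\O` in the hydroxy member and `N/[CH:3]=[CH:1]\N` in the amino member. C3 carries an amino group in both. The varied group sits directly on C1, an atom that receives a new bond, and next to C3. As drawn, C8-C3 forms, N4-C1 forms and N4-C8 breaks, while C1-C3 drops to a single bond; the four reacting atoms make up a ring of four at the transition state. The hydroxy member reads `N[NH:4][CH:8]=O.N/[CH:3]=[CH:1]\O>>N[CH:3]([CH:8]=O)[CH:1](O)[NH:4]N`.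

From the structures one would expect the lone pair of the group on C1 to push electron density onto C3. The forecaster reasoned that C3 would then strike the formyl carbon C8, and that positive character would build up on C1 until N4 captured it. The forecaster argued that an amino group should be the stronger donor and should stabilise such a cationic C1 better than a hydroxy group would. It reasoned that both the attack by C3 and the charge on C1 would be eased in the amino member.

On the energies, unless something else is named, an energy here is an electronic energy at ωB97M-V/def2-TZVP on geometries from B3LYP-D3(BJ)/def2-SVP in the gas phase, and a barrier is counted from the complex of the two partners. On the ranking, the blind forecast that the amino member would have the lower barrier holds: the barrier in electronic energy above the complex of the two partners at ωB97M-V/def2-TZVP//B3LYP-D3(BJ)/def2-SVP in the gas phase for the amino member, 39.2 kcal/mol, is lower than that for the hydroxy member, 43.4 kcal/mol. The calculation gives the difference directly: the barrier in electronic energy above the complex of the two partners at ωB97M-V/def2-TZVP//B3LYP-D3(BJ)/def2-SVP in the gas phase of the hydroxy member lies 4.2 kcal/mol above that of the amino member. On its size, the blind forecast of 4.0 kcal/mol for the gap by which the amino member would lie below the other, both barriers taken in electronic energy above the complex of the two partners at ωB97M-V/def2-TZVP//B3LYP-D3(BJ)/def2-SVP in the gas phase, came out 0.2 kcal/mol too small, which counts as a hit.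

Now the transition states; bond orders are Wiberg bond orders in the IAO basis, at B3LYP-D3(BJ)/def2-SVP. The bond to C3 is the one to ask about at the start: the share of its change in bond order that C8-C3 has made at the transition state of the amino member, 74%, is larger than that at the transition state of the hydroxy member, 65%. Within the hydroxy member, at the transition state of the hydroxy member, N4-C1 is less advanced than C8-C3, and at the transition state of the hydroxy member, N4-C8 is less advanced than C8-C3. Within the amino member, at the transition state of the amino member, C8-C3 is further along than N4-C1, and C8-C3 is further along than N4-C8 at the transition state of the amino member. For the remaining measures, the two members are about the same in the mean share of their change in bond order that the three forming and breaking bonds have made, the share of its change in bond order that N4-C1 has made, the share of its change in bond order that N4-C8 has made and the synchronicity, all at the transition state. As to where the step ends, the reaction energy in electronic energy between the minima at the two ends of the path at ωB97M-V/def2-TZVP//B3LYP-D3(BJ)/def2-SVP in the gas phase for the amino member, 4.3 kcal/mol, is higher than that for the hydroxy member, -1.1 kcal/mol.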